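Bonds to make and break in `CC[C:3](=[O:8])/[CH:6]=[C:5](/C)[O:4][C:2](C)=O>>CC/[C:3]([O:8][C:2](C)=O)=[CH:6]/[C:5](C)=[O:4]`: O8-C2 forms and O4-C2 breaks. C2 is the carbonyl carbon of the acetyl group, and its methyl group and its carbonyl oxygen stay on it on both sides of the arrow. So the acetyl group is what travels, from O4 to O8, and nothing joins or leaves the molecule: reactant and product are isomers.

Now the backbone, read from the ethyl end of the reactant. C3 carries the ethyl group and is a ketone carbon, double-bonded to O8. C3 is joined by a single bond to C6, which carries a single hydrogen. C6 is double-bonded to C5, and C5 carries a methyl group and O4. So O8 is a ketone oxygen, and O4 is an enol oxygen tied up as an ester.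

In the product the same five atoms stand in the same sequence, O8, C3, C6, C5, O4, but the double bonds have shifted by one place. C3-C6 rises to a double bond and C6-C5 drops to a single bond. C5-O4 rises to a double bond and O8-C3 drops to a single bond. C5 is now the ketone carbon, and C3 is the enol carbon bearing the ester oxygen.

The two ends of the chain differ by one substituent, ethyl on C3 and methyl on C5. The drawn change is therefore an exchange of roles: an enol ester at the methyl end with a ketone at the ethyl end becomes a ketone at the methyl end with an enol ester at the ethyl end. The calculation treats all of this as one step, with one saddle point between two minima.

How high is that saddle point? Energies are electronic, at B3LYP-D3(BJ)/def2-SVP; the barrier is counted from the minimum at the reactant end of the path; each number in a solvent rests on single points at the gas-phase geometries and is set against the gas phase; 0.5 kcal/mol or less counts as about the same. For the move of the acetyl group from O4 to O8 the calculation finds a barrier of 13.0 kcal/mol in the gas phase. In acetonitrile the conductor-like model raises the barrier by 0.4 kcal/mol and SMD leaves it unchanged to the tenth of a kcal/mol: both count as about the same as in the gas phase. In toluene the conductor-like model raises the barrier by 0.2 kcal/mol and SMD lowers it by 0.2 kcal/mol: both count as about the same as in the gas phase. Acetonitrile and toluene leave the barrier about where the other does, 0.2 kcal/mol apart, both in the conductor-like model. Charges are IAO charges. The labelled atoms are, as drawn, C2 of the acetyl group, the chain carbons C3, C6 and C5, and the oxygens O4 and O8, and the bonds that change at them are O8-C2, O4-C2, C3-C6, C5-O4, O8-C3 and C6-C5. At the transition state the labelled atoms bear 0.13 e more charge, signs aside, than at the reactant end of the path. Take 100 steps computed alike whose labelled atoms bear over 0.10 e more charge, signs aside, at the transition state: acetonitrile in the conductor-like model lowers the barrier in 64 of them, leaves it about the same in 20 and raises it in 16; this step is among the 20 with about the same barrier; in SMD acetonitrile leaves this step's barrier about the same.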